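Two bonds have to be made in `C/[N:7]=[N+:6](\C)[N-:4]C(=O)C(F)(F)F.C=CC[CH:9]=[CH2:2]>>C=CC[C@H:9]1[N:7](C)[N:6](C)[N:4](C(=O)C(F)(F)F)[CH2:2]1`: N7-C9 and N4-C2. N7-N6 drops to a single bond, and C9-C2 drops to a single bond. The step drawn here, read from left to right, is a 1,3-dipolar cycloaddition of an azimine to an alkene. The azimine `C/[N:7]=[N+:6](\C)[N-:4]C(=O)C(F)(F)F` is an open chain of three nitrogen atoms, N7, N6 and N4. N7 carries a methyl group and is double-bonded to N6. N6, the central atom of the chain, carries the second methyl group and a formal positive charge. N4 stands at the other end of the chain with a formal negative charge. It is bonded to a carbonyl carbon, and that carbon bears a trifluoromethyl group, so N4 holds a trifluoroacetyl group. The alkene `C=CC[CH:9]=[CH2:2]` is a chain of five carbon atoms with a double bond at each end, and one of these two double bonds reacts: C9-C2. C2 is a methylene end with two hydrogens. C9 carries one hydrogen and an allyl group, which is made up of the remaining three carbons of the chain, and the double bond of that allyl group is drawn unchanged on both sides of the reaction. The two end nitrogens of the azimine take up the two carbons of the reacting double bond. N7, with its methyl group, joins C9, the carbon with the allyl group. N4, with its trifluoroacetyl group, joins the methylene end C2. The central N6 gains no new partner and keeps its methyl group. The product `C=CC[C@@H:9]1[CH2:2][N:4](C(=O)C(F)(F)F)[N:6](C)[N:7]1C` contains a saturated five-membered ring, which runs through C9, N7, N6, N4 and C2 and back to C9. It holds three nitrogen atoms in a row and two carbon atoms. Each ring nitrogen keeps the group it carried in the azimine, and the formal charges of the open chain are gone. C9 keeps its allyl group and is drawn as a stereocentre of one configuration. The transition state of this step has the exo shape.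

Counted from the complex of the two partners, the energies are electronic, at B3LYP-D3(BJ)/def2-SVP in the gas phase; how far a bond has come is measured by the share made of its change in Wiberg bond order from end to end of the path. The barrier comes to 12.4 kcal/mol, the reaction energy to -30.9 kcal/mol. At the saddle point N7-C9 measures 2.10 Å (bond order 0.40) and N4-C2 measures 2.14 Å (bond order 0.34). There the two forming bonds have come 38% of their way on the mean; in its class, 45 steps computed alike, the median is 39% and eight of ten lie between 35% and 41%: this step lies inside that span. These steps split at their median reaction energy, -26.9 kcal/mol: the more downhill half has its saddle points at a median of 38%, the other half at 40%: in this class the bonds have come less far at the saddle points of the more downhill steps; this step is of the more downhill half. Its class beside two others computed alike, in the order of their median reaction energies; each gives that median and the median of how far the bonds have come at the saddle points: a diimide reduction of an alkyne, 67 steps: -89.5 kcal/mol, 15%; this step's class, 45 steps: -26.9 kcal/mol, 39%; a loss of dihydrogen from a five-membered ring (a 1,4-elimination across the ring), 128 steps: +10.1 kcal/mol, 47%. Eight of ten or more of the steps of this step's class keep within 4 points of its median; allow for as much on a next step of the class; less far the more downhill that next step is.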